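`C[C:8]1=[C:6](Cc2ccccc2)[C:4](=O)[C:5](=[O:3])[N:1]1C`

Which bonds are made and broken, and which change their order, when N1-C5 and C5-C4 come apart in `C[C:8]1=[C:6](Cc2ccccc2)[C:4](=O)[C:5](=[O:3])[N:1]1C>>C/[C:8]([C:6](Cc1ccccc1)=[C:4]=O)=[N:1]\C.[C-:5]#[O+:3]`?

As drawn, from left to right, this step is a loss of carbon monoxide from a pyrrole-2,3-dione to an imidoylketene.

Two bonds break, N1-C5 and C5-C4, and both belong to C5, which leaves with O3 as carbon monoxide. No bond forms between atoms that were apart in the reactant. The other four changes are changes of order between atoms already joined: N1-C8, C5-O3, C4-C6 and C6-C8.

The reactant holds a five-membered ring of N1, C5, C4, C6 and C8. Of the five ring bonds, N1-C5 and C5-C4 break, C4-C6, C6-C8 and N1-C8 stay as connections with a changed order. N1 carries a methyl group and is bonded to C5 and C8. C5 bears O3 as a carbonyl oxygen. Its neighbour C4 bears a second carbonyl oxygen, which has no label and stays on C4. C6 and C8 share the double bond of the ring; C6 bears a benzyl group and C8 a methyl group. No hydrogen moves, and no bond of the phenyl ring changes.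

The organic product `C/[N:1]=[C:8](\C)[C:6](=[C:4]=O)Cc1ccccc1` is an open chain. C4-C6 rises to a double bond and C6-C8 drops to a single bond, which leaves C4 doubly bonded to both C6 and its oxygen, as a ketene carbon. N1-C8 rises to a double bond, and N1 is now an imine nitrogen with its methyl group. C5-O3 rises to a triple bond in `[C-:5]#[O+:3]`, drawn with a negative charge on C5 and a positive charge on O3. One molecule has become two.

In this class one molecule passes through the saddle point; level, geometries and harmonic frequencies: B3LYP-D3(BJ)/def2-SVP; an ideal gas, 298.15 K, 1 atm; barriers count from the reactant at its lowest located minimum. Added here are the changes in zero-point energy and thermal enthalpy and the entropy term, which is minus the temperature times the change in entropy. In electronic energy 50.8 kcal/mol, in free energy 46.0 kcal/mol: this reaction's correction comes to -4.8 kcal/mol. The entropy term alone comes to -2.1 kcal/mol: a single molecule keeps its translation and nearly all its rotation on the way to the saddle point. In the 176 reactions counted for this class the median correction is -4.8 kcal/mol, four in five from -5.5 kcal/mol to -4.2 kcal/mol; here it lies inside that range. What to try on a further reaction of the class: take off 4.8 kcal/mol, allow a margin of 0.7 kcal/mol; at least four cases in five stayed inside that. Here: 46.0 kcal/mol with the median correction, 46.0 kcal/mol by the calculation: 0.0 kcal/mol apart, inside the margin.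

How often such an estimate holds was counted on some computed cases of the class; for further cases it may hold less often.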